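How should I think through this step, `N#C[C@@H]1C[C@@H]2C[C@@H]2N1C(=O)[C@@H]1[C@H]2C[C@H]2C[N:6]1CCC[CH2:8][Br:4]>>N#C[C@@H]1C[C@@H]2C[C@@H]2N1C(=O)[C@@H]1[C@H]2C[C@H]2C[N+:6]12CCC[CH2:8]2.[Br-:4]`?

Begin with the groups on the reacting atoms. N6 carries three carbons: two in its ring and the head of a chain. One of those ring carbons bears an amide carbonyl, whose nitrogen sits in a second ring system that bears a cyano group. C8 is the terminal methylene of the chain, it holds Br4, and three methylene groups lie between it and N6.

Two bonds change: N6-C8 forms and C8-Br4 breaks. The product carries a new five-membered ring. Its nitrogen bears a formal positive charge, and the bromide is a separate anion. The drawing shows a cyclisation in which an amine expels bromide from its own chain.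

What are the two bonds like where they are whole? The optimised reactant has C8-Br4 at 1.95 Å at the start of the path, and the optimised product has N6-C8 measuring 1.52 Å at the product end.

Now for the saddle point: how close are N6 and C8, and how long is C8-Br4? The computed structure shows lengths of 2.08 Å for N6-C8 and 2.47 Å for C8-Br4 in the transition state. Here the Wiberg bond orders are those of GFN2-xTB. How much of each bond is present in that same structure? The calculation shows a bond order of 0.29 for N6-C8 at the saddle and a bond order of 0.59 for C8-Br4.

That leaves two questions: what is the barrier, and where does the step finish? Gas-phase electronic energy is meant, counted from the minimum on the reactant side, unless said otherwise. Both energies and geometries were produced by OrbMol v2, a neural network potential. This step has a 23.9 kcal/mol barrier. It closes with a reaction energy of -2.6 kcal/mol, between the two end minima, with the products together as an ion pair. The barrier rests on one initial conformer. The potential was fitted to ωB97M-V in def2-TZVPD.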